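`O[CH2:1][C:7]#[C:6][C@H:3]1CN1`

Trace the ring with me: H1, C1, C7, C6, C3, H3, and back to H1. At the saddle point these six reacting atoms form a ring, and every bond that changes lies on it. The starting molecule is `O[CH2:1][C:7]#[C:6][C@H:3]1CN1`. What sits where? C1 carries the hydroxyl group and H1. C7 and C6 are the two carbons of the triple bond. C3 carries H3 and belongs to the small nitrogen ring, three atoms as drawn.

Now run the step forward. C1-H1 breaks and C3-H3 breaks. H1-H3 forms, and the two hydrogens leave as `[H][H]`. What remains of the carbon chain? C1-C7 rises to a double bond, C6-C3 rises to a double bond, and the triple bond between them becomes a double bond, which leaves three double bonds in a row in `OC=C=C=C1CN1`.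

You now have the step, and two questions are open. How high is the barrier for this loss of hydrogen? And how does the number differ from one level of theory to another? You need a convention before any energy means something: barriers are counted from the minimum at the reactant end of the path; unless something else is named they are given in electronic energy, in the gas phase, at B3LYP-D3(BJ)/def2-SVP.

With that settled, the calculation finds a barrier of 76.2 kcal/mol in electronic energy above the minimum at the reactant end of the path at B3LYP-D3(BJ)/def2-SVP in the gas phase. The products' side of the same path has a reaction energy in electronic energy between the minima at the two ends of the path at B3LYP-D3(BJ)/def2-SVP in the gas phase that comes to 39.0 kcal/mol.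

What does the dispersion term contribute here? Take it away and you have a barrier of 78.9 kcal/mol in electronic energy above the minimum at the reactant end of the path at B3LYP/def2-SVP//B3LYP-D3(BJ)/def2-SVP in the gas phase; at B3LYP-D3(BJ)/def2-SVP, in electronic energy, the D3(BJ) dispersion term lowers the barrier, counted from the minimum at the reactant end of the path, by 2.7 kcal/mol. For the reaction energy, the same single points yield a reaction energy in electronic energy between the minima at the two ends of the path at B3LYP/def2-SVP//B3LYP-D3(BJ)/def2-SVP in the gas phase that comes to 38.4 kcal/mol.

Next in line is the third level, again as single points on the optimised structures. Here you obtain a barrier of 87.7 kcal/mol in electronic energy above the minimum at the reactant end of the path at M06-2X/def2-TZVP//B3LYP-D3(BJ)/def2-SVP in the gas phase, alongside a reaction energy in electronic energy between the minima at the two ends of the path at M06-2X/def2-TZVP//B3LYP-D3(BJ)/def2-SVP in the gas phase that comes to 46.8 kcal/mol. And the shift against the geometry's own level? Going from B3LYP-D3(BJ)/def2-SVP to M06-2X/def2-TZVP//B3LYP-D3(BJ)/def2-SVP, in electronic energy in the gas phase, raises the barrier, counted from the minimum at the reactant end of the path, by 11.4 kcal/mol.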